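Question: in the step `C=[C:8](O[CH3:6])[O:5]N>>C=[C:8]1O[CH2:6]1.N[OH:5]`, which bonds change, and what barrier do two kinds of calculation give it? C6-C8 and O5-H6 have to be made, and C6-H6 and C8-O5 have to be broken. In this step a carbon-carbon bond forms, a hydrogen-oxygen bond forms, a carbon-hydrogen bond breaks and a carbon-oxygen bond breaks; the steps of its class, steps that start from one molecule, taken from two public data sets and computed anew, all share this pattern of bonds between the same elements. Membership goes by the changing bonds and by which of them share an atom, not by what else the molecule bears; the largest member has 10 non-hydrogen atoms. The reactant `C=[C:8](O[CH3:6])[O:5]N` is one open-chain molecule. Its centre is C8, which bears a double bond to a terminal methylene carbon and single bonds to two oxygens. One of these is an unlabelled ether oxygen that links C8 to the methyl carbon C6; the other is O5, which links C8 to an amino group. H6 is one of the three hydrogens on C6. Hydrogen H6 passes from carbon to oxygen, and C8 exchanges O5 for C6 as a bonded partner. At the saddle point the reacting atoms C6, H6, O5 and C8 form a ring of four atoms. The step takes one molecule to two. New in `C=[C:8]1[CH2:6]O1` is a ring of three atoms, closed by C6-C8 and made up of C6, C8 and the ether oxygen; C6 now bears two hydrogens. O5 departs with its amino group as hydroxylamine, `NO`, where it now bears H6. On geometries from B3LYP-D3(BJ)/def2-SVP throughout: electronic energies in the gas phase, with barriers from the minimum at the reactant end of the path. Between B3LYP-D3(BJ)/def2-SVP and ωB97M-V/def2-TZVP this step's barrier moves by -0.1 kcal/mol: from 97.5 kcal/mol to 97.4 kcal/mol. The 37 steps of its class computed alike show +2.1 kcal/mol in the median for that change, eight of ten between +0.9 kcal/mol and +3.9 kcal/mol: this step lies under the lower end of that span. What carries over to a next step computed alike is the barrier at B3LYP-D3(BJ)/def2-SVP plus the class's median, with an allowance of 1.8 kcal/mol, as an estimate of the barrier at ωB97M-V/def2-TZVP: it held in eight of ten or more of these steps. If nothing is added, this step's barrier at B3LYP-D3(BJ)/def2-SVP is 0.1 kcal/mol off the one at ωB97M-V/def2-TZVP; the class's median added gives a sum of 99.6 kcal/mol, 2.2 kcal/mol away: outside the allowance; here the barrier at B3LYP-D3(BJ)/def2-SVP taken as it is lies nearer than the sum. This step is one of the 37 steps counted.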